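`C/[N+:4]([CH2-:3])=[CH:6]/[C:5](C)=O.C[CH:1]=[CH2:8]>>C[N:4]1[CH2:3][CH2:8][C@H:1](C)[C@H:6]1[C:5](C)=O`

`C/[N+:4]([CH2-:3])=[CH:6]/c1ccc(F)cc1.C[CH:1]=[CH2:8]>>C[N:4]1[CH2:3][CH2:8][C@@H:1](C)[C@@H:6]1c1ccc(F)cc1`

The two reactions shown share their class: either one, taken from left to right as drawn, is a 1,3-dipolar cycloaddition of an azomethine ylide to an alkene.

One group differs between the two drawings: the acetyl member has an acetyl group on C6, the 4-fluorophenyl member a 4-fluorophenyl ring there. The rest is common to both, so one account will do. Left-hand side: an azomethine ylide plus propene. In the ylide, N4 bears a methyl group and a formal positive charge, C3 is a methylene end with the formal negative charge, and C6 is double-bonded to N4. Propene has C1 double-bonded to C8, with its methyl group on C1. Right-hand side: one neutral molecule, a five-membered ring of N4, C3, C8, C1 and C6. Two bonds form: C6-C1 and C3-C8. No bond is lost outright. C1-C8 drops to a single bond, and C6-N4 drops to a single bond. The formal charges on N4 and C3 are gone. The varied group sits on C6 on both sides, directly on an atom whose bonds change. In the acetyl member the carbonyl carbon C5 is the atom bonded to C6; in the 4-fluorophenyl member a ring carbon is, and the fluorine stands further off, on the opposite end of the ring.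

The same structures, those optimised at B3LYP-D3(BJ)/def2-SVP, are used at both levels; only the level changes; the reaction energies stay electronic and in the gas phase; a reaction energy is, for both members, the difference between the separate, relaxed molecules of the two sides, left-hand side subtracted from right-hand side; a difference of 1.0 kcal/mol or less is too close to call; above that, the lower reaction energy is the more negative or less positive one.

The reaction energies at B3LYP/def2-SVP are -43.3 kcal/mol (the acetyl member) and -57.2 kcal/mol (the 4-fluorophenyl member): the 4-fluorophenyl member is lower in reaction energy by 13.9 kcal/mol.

At B3LYP-D3(BJ)/def2-SVP, -51.2 kcal/mol is computed as the reaction energy of the acetyl member, -65.4 kcal/mol as that of the 4-fluorophenyl member, so that the 4-fluorophenyl member lies 14.2 kcal/mol lower.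

The difference, the 4-fluorophenyl member's reaction energy less the acetyl member's, is what a formal exchange would cost or give: the 4-fluorophenyl member's reaction forwards together with the acetyl member's backwards.

On going from B3LYP/def2-SVP to B3LYP-D3(BJ)/def2-SVP the reaction energy of the acetyl member shifts by -7.9 kcal/mol, the one of the 4-fluorophenyl member by -8.2 kcal/mol; that takes the difference from -13.9 kcal/mol to -14.2 kcal/mol: a change of 0.3 kcal/mol.

From 487 reactions of this class 603 pairs were formed and counted: signs aside, the median is 7.7 kcal/mol for a reaction energy's shift and 0.8 kcal/mol for a difference's change, and 1.4 kcal/mol bounds the change in eight pairs out of ten; of 487 pairs with a lower member at B3LYP/def2-SVP, that member is still the lower at B3LYP-D3(BJ)/def2-SVP in 442, the other one in 2, and the call is too close in 43; this pair was itself counted for the class.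

For one more pair from the class, take the difference as it stands at B3LYP/def2-SVP and use that value at B3LYP-D3(BJ)/def2-SVP: eight pairs out of ten stay within 1.4 kcal/mol; of the 487 ranked pairs the ranking survives in 442; for a single reaction energy the median shift is 7.7 kcal/mol: at least twice a difference's 0.8 kcal/mol; the accuracy of either level is not what these counts test.

For this pair the rule is off by 0.3 kcal/mol, a miss within the 1.4 kcal/mol that covers eight pairs in ten; and the 4-fluorophenyl member keeps the lower reaction energy from B3LYP/def2-SVP to B3LYP-D3(BJ)/def2-SVP.

How often such an estimate holds was counted on some computed cases of the class; for further cases it may hold less often.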